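`[CH:6]#[N+:3][CH2-:2].C[C:8]([N+](=O)[O-])=[CH2:7]>>C[C@:8]1([N+](=O)[O-])[CH2:2][N:3]=[CH:6][CH2:7]1`

`C[C:6]#[N+:3][CH2-:2].C[C:8]([N+](=O)[O-])=[CH2:7]>>C[C:6]1=[N:3][CH2:2][C@@:8](C)([N+](=O)[O-])[CH2:7]1`

The pair shown is made of two reactions of a single class: each time, from left to right as drawn, a 1,3-dipolar cycloaddition of a nitrile ylide to an alkene.

Both reactions use the same alkene, with a methyl group and a nitro group on C8 and a methylene end at C7. On the left-hand side of the hydrogen member, that alkene stands beside a chain of three atoms: a methylene end at C2 with the formal negative charge, a positive nitrogen at N3, and a triple bond from N3 to C6. The left-hand side of the methyl member has that chain too. The right-hand side of each member is one molecule, a five-membered ring, and the ring atoms carry no formal charge.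

In both members two bonds are new on the right-hand side: C6-C7 and C2-C8. No pair of atoms loses its bond outright. C7-C8 drops to a single bond. The carbon-nitrogen triple bond of the left-hand side appears as a double bond in the ring.

The one group that changes is the one on C6: a hydrogen atom in the hydrogen member, a methyl group in the methyl member. It sits directly on an atom whose bonds change, on both sides: on the left on the triple-bonded carbon, on the right on the ring carbon that holds the double bond to nitrogen and the new bond to C7.

Structures are not part of the comparison: reactants and products are the gas-phase ones in both media; lower means more negative or less positive, and a lower member is named only where the two differ by more than 1.0 kcal/mol; right-hand side less left-hand side, taken between the separate, relaxed molecules of the two sides: that is either member's reaction energy; neither the kind of energy nor the level changes: each number is an electronic reaction energy at B3LYP-D3(BJ)/def2-SVP.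

In the gas phase the hydrogen member shows a reaction energy of -71.1 kcal/mol, the methyl member one of -72.9 kcal/mol, so that the methyl member lies 1.8 kcal/mol lower.

In a conductor-like polarizable continuum model of acetonitrile, -70.6 kcal/mol is computed as the reaction energy of the hydrogen member, -73.2 kcal/mol as that of the methyl member: a difference of 2.6 kcal/mol, and the methyl member lies lower.

The methyl member's reaction energy less the hydrogen member's equals the energy of an exchange on paper, in which the methyl member's reaction runs forwards and the hydrogen member's backwards.

Between the gas phase and the conductor-like model of acetonitrile the shifts in reaction energy are +0.5 kcal/mol for the hydrogen member, -0.3 kcal/mol for the methyl member; the difference was -1.8 kcal/mol and becomes -2.6 kcal/mol: a change of 0.8 kcal/mol.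

For this class the count runs over 328 pairs, which draw on 315 reactions: 0.4 kcal/mol is the median size of a difference's change, 0.5 kcal/mol that of a reaction energy's shift; in eight pairs out of ten the change is 0.7 kcal/mol or less; a lower member can be named in the gas phase in 225 pairs: in the conductor-like model of acetonitrile the same member is lower in 216, the other in none, and the call is too close in 9; the pairs counted for the class include this pair.

For a pair of the class that was not counted, take the difference in the conductor-like model of acetonitrile to be its value in the gas phase: within 0.7 kcal/mol of that value eight times out of ten; of the 225 ranked pairs the ranking survives in 216; for a single reaction energy the median shift is 0.5 kcal/mol: above a difference's 0.4 kcal/mol, yet under twice that; whether the continuum model is right in itself, these counts do not say.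

Held against that rule, this pair's difference changes by 0.8 kcal/mol, outside the rule's 0.7 kcal/mol; the ranking is the same both times: the methyl member lies lower in the gas phase and in the conductor-like model of acetonitrile.

How often such an estimate holds was counted on some computed cases of the class; for further cases it may hold less often.

On the same geometries the more reliable ωB97M-V/def2-TZVP gives gas-phase reaction energies of -77.6 kcal/mol for the hydrogen member and -79.9 kcal/mol for the methyl member.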